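The reaction `COC(=O)[C:7]#[N+:1][N-:9]C.CC(C)(C)[C:4]#[CH:3]>>COC(=O)[c:7]1[n:1][n:9](C)[cH:3][c:4]1C(C)(C)C` places a methyl ester group on C7 and a methyl group on N9, with N1 between them; N1 carries the positive formal charge and N9 the negative one. In the other partner, C4 of the triple bond carries a tert-butyl group and C3 carries a hydrogen atom. Two bonds form, C7-C4 and N9-C3, so a five-membered ring closes in the drawn product. The ester group and the tert-butyl group then stand on neighbouring ring carbons, C7 and C4, and C3 keeps its hydrogen atom. As drawn, from left to right, this step is a 1,3-dipolar cycloaddition of a nitrile imine to an alkyne.

The saddle point of this step and the minima on both sides were optimised at B3LYP-D3(BJ)/def2-SVP in gas phase, and every other level is a single point on those structures. At the saddle point the reacting atoms form a ring of five atoms. How high is the barrier at each level? What does the reaction energy come to? How far does each number lie from the value at the level of the geometry?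

Energies are given in electronic energy at B3LYP-D3(BJ)/def2-SVP in the gas phase and a barrier is counted from the complex of the two partners, unless something else is named. For this step the calculation finds a 12.8 kcal/mol barrier in electronic energy above the complex of the two partners at B3LYP-D3(BJ)/def2-SVP in the gas phase. The first single point brings a 13.7 kcal/mol barrier in electronic energy above the complex of the two partners at B3LYP-D3(BJ)/def2-TZVP//B3LYP-D3(BJ)/def2-SVP in the gas phase. The next pair of levels gives the saddle point a 12.3 kcal/mol barrier in electronic energy above the complex of the two partners at PBE0-D3(BJ)/def2-SVP//B3LYP-D3(BJ)/def2-SVP in the gas phase and then a 13.0 kcal/mol barrier in electronic energy above the complex of the two partners at PBE0-D3(BJ)/def2-TZVP//B3LYP-D3(BJ)/def2-SVP in the gas phase. The remaining two single points yield a 15.7 kcal/mol barrier in electronic energy above the complex of the two partners at M06-2X/def2-TZVP//B3LYP-D3(BJ)/def2-SVP in the gas phase and a 15.0 kcal/mol barrier in electronic energy above the complex of the two partners at ωB97X-D/6-311+G(d,p)//B3LYP-D3(BJ)/def2-SVP in the gas phase.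

Now the reaction energies, with the levels in the same order. The two minima of the path have a reaction energy that comes to -105.6 kcal/mol in electronic energy between the minima at the two ends of the path at B3LYP-D3(BJ)/def2-SVP in the gas phase, and the first single point brings a reaction energy that comes to -98.0 kcal/mol in electronic energy between the minima at the two ends of the path at B3LYP-D3(BJ)/def2-TZVP//B3LYP-D3(BJ)/def2-SVP in the gas phase. The next pair of levels yields a reaction energy that comes to -117.2 kcal/mol in electronic energy between the minima at the two ends of the path at PBE0-D3(BJ)/def2-SVP//B3LYP-D3(BJ)/def2-SVP in the gas phase and a reaction energy that comes to -110.5 kcal/mol in electronic energy between the minima at the two ends of the path at PBE0-D3(BJ)/def2-TZVP//B3LYP-D3(BJ)/def2-SVP in the gas phase. The remaining two levels give a reaction energy that comes to -106.2 kcal/mol in electronic energy between the minima at the two ends of the path at M06-2X/def2-TZVP//B3LYP-D3(BJ)/def2-SVP in the gas phase and a reaction energy that comes to -108.9 kcal/mol in electronic energy between the minima at the two ends of the path at ωB97X-D/6-311+G(d,p)//B3LYP-D3(BJ)/def2-SVP in the gas phase.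

That leaves the barrier at each level set against the barrier at the level of the geometry. Taking the levels in the same order, from B3LYP-D3(BJ)/def2-SVP to B3LYP-D3(BJ)/def2-TZVP//B3LYP-D3(BJ)/def2-SVP the barrier, counted from the complex of the two partners, moves by 0.9 kcal/mol: the two values count as about the same; both barriers are in electronic energy in the gas phase. At the next level in the order, from B3LYP-D3(BJ)/def2-SVP to PBE0-D3(BJ)/def2-SVP//B3LYP-D3(BJ)/def2-SVP the barrier, counted from the complex of the two partners, moves by 0.5 kcal/mol: the two values count as about the same; both barriers are in electronic energy in the gas phase. With the basis set of that pair changed, from B3LYP-D3(BJ)/def2-SVP to PBE0-D3(BJ)/def2-TZVP//B3LYP-D3(BJ)/def2-SVP the barrier, counted from the complex of the two partners, moves by 0.2 kcal/mol: the two values count as about the same; both barriers are in electronic energy in the gas phase. Of the remaining two levels, from B3LYP-D3(BJ)/def2-SVP to M06-2X/def2-TZVP//B3LYP-D3(BJ)/def2-SVP the barrier, counted from the complex of the two partners, rises by 2.9 kcal/mol; both barriers are in electronic energy in the gas phase. Finally, from B3LYP-D3(BJ)/def2-SVP to ωB97X-D/6-311+G(d,p)//B3LYP-D3(BJ)/def2-SVP the barrier, counted from the complex of the two partners, rises by 2.2 kcal/mol; both barriers are in electronic energy in the gas phase.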